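Start with the groups on the two chain carbons in `C[C:1](=[O:9])[O:3][CH2:5][CH2:2]OC=O>>C[C:1]([OH:9])=[O:3].O=CO[CH:2]=[CH2:5]`. The step drawn here, read from left to right, is an ester pyrolysis (syn elimination of an acid from a carboxylic or carbonic ester). The reactant `C[C:1](=[O:9])[O:3][CH2:5][CH2:2]OC=O` carries an ester on each end of that chain, an acetate and a formate. What sits on C5? Two hydrogens and O3, the single-bonded oxygen of the acetate. O3 is bonded in turn to C1, the carbonyl carbon, which also bears a methyl group and the carbonyl oxygen O9. And on C2? Two hydrogens again, one of them named H2, and the single-bonded oxygen of the formate. C2 and C5 are joined by a single bond. You can now trace a path of six atoms from O9 through C1, O3, C5 and C2 to H2.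

What has to change? Two bonds break, H2-C2 and C5-O3, and one forms, H2-O9. In the same step, C2-C5 rises to a double bond, O3-C1 rises to a double bond, and C1-O9 drops to a single bond. Every bond of the methyl group and of the formate group stays as drawn. At the saddle point these reacting atoms form a ring of six atoms.

What do you get? Two molecules. One is `C[C:1](=[O:3])[OH:9]`, acetic acid, in which O9 now bears the former H2 and O3 is the carbonyl oxygen. The other is `[CH2:5]=[CH:2]OC=O`, vinyl formate, with its new double bond between C2 and C5: C2 now bears one hydrogen and the formate oxygen, and C5 bears two hydrogens.

Barriers from the reactant at its lowest located minimum, in electronic energy, in the gas phase, on geometries optimised at B3LYP-D3(BJ)/def2-SVP. This step's barrier reads 51.6 kcal/mol at B3LYP-D3(BJ)/def2-SVP and 55.3 kcal/mol at ωB97M-V/def2-TZVP, a move by +3.7 kcal/mol. In its class, 48 steps computed alike, the same change comes to +4.1 kcal/mol in the median and to between +3.5 kcal/mol and +5.9 kcal/mol in eight of ten: this step lies inside that span. Add the class's median to a barrier at B3LYP-D3(BJ)/def2-SVP: in eight of ten or more of these steps the sum lay within 1.8 kcal/mol of the barrier at ωB97M-V/def2-TZVP; on a next step of the class allow for as much. For this step the sum is 55.7 kcal/mol and the barrier at ωB97M-V/def2-TZVP 55.3 kcal/mol: 0.4 kcal/mol apart, within the allowance.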